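In `[H]/N=C1\OC[O:5][CH2:8]1>>[H][H].[H]/N=C1\OC[O+:5]=[C-:8]1`, you have to make H8a-H8b and break C8-H8a and C8-H8b. Its class: steps of two public data sets, computed anew, in which bonds between the same elements form, break and change their order in the same pattern.

What are you looking at? The reactant, `[H]/N=C1/[CH2:8][O:5]CO1`, is one neutral molecule built on a five-membered ring. Walk round that ring with me. C8 is a methylene carbon bonded to H8a and H8b. On one side it is joined to O5, and on the other to a ring carbon that carries an exocyclic double bond to nitrogen. That nitrogen bears one hydrogen. From the same ring carbon you go on to the second ring oxygen, which has no label, then to an unlabelled methylene carbon, and from there to O5, which is bonded back to C8. O5 therefore has two single bonds, both to carbon, and no formal charge.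

Where do the two hydrogens end up? H8a and H8b start on the same carbon, and no second molecule takes part on the reactant side. They end up bonded to each other as dihydrogen, `[H][H]`.

And what is left behind? The other product, `[H]/N=C1/[C-:8]=[O+:5]CO1`, keeps the five-membered ring. C8-O5 rises to a double bond. C8 now bears no hydrogen and a formal negative charge, O5 bears a formal positive charge, and the species as a whole stays neutral.

Which atoms make up the ring at the saddle point? Three of the four named atoms, C8, H8a and H8b, form a ring there, and C8-O5 lies outside it.

On geometries from B3LYP-D3(BJ)/def2-SVP throughout: electronic energies in the gas phase, with barriers from the minimum at the reactant end of the path. 88.3 kcal/mol at B3LYP/def2-SVP, 87.7 kcal/mol at B3LYP-D3(BJ)/def2-SVP: this step's barrier moves by -0.6 kcal/mol between the two. The 75 steps of its class computed alike show -0.7 kcal/mol in the median for that change, eight of ten between -0.9 kcal/mol and -0.5 kcal/mol: this step lies inside that span. For a next step of this class computed alike: add the class's median to the barrier at B3LYP/def2-SVP and allow for 0.2 kcal/mol: in eight of ten or more of these steps the sum lay that near the barrier at B3LYP-D3(BJ)/def2-SVP. For this step too the sum came within the allowance: 87.6 kcal/mol, 0.1 kcal/mol from its barrier at B3LYP-D3(BJ)/def2-SVP; without the median added the miss is 0.6 kcal/mol; this step is itself among the 75 steps counted.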